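`Nc1ncnc2nc(-c3ccc(N4CCC(=N[O:1][CH:5]5[CH2:2][CH2:7][O:4][CH2:6][CH2:3]5)CC4)nc3)cc(-c3cccc(Br)c3)c12`

The part that moves is the saturated six-membered ring C3-C6-O4-C7-C2-C5, whose single ring oxygen is O4, in this molecule: `Nc1ncnc2nc(-c3ccc(N4CCC(=N[O:1][CH:5]5[CH2:2][CH2:7][O:4][CH2:6][CH2:3]5)CC4)nc3)cc(-c3cccc(Br)c3)c12`. Behind both energies and geometries stands a neural network potential named OrbMol v2. Across the ring from O4 stands C5, which holds one hydrogen and the ring's only substituent, O1. C2 and C3 flank C5, C6 and C7 flank O4, and all four are plain methylene groups. O1 is the oxygen of an oxime, whose nitrogen is double-bonded to a carbon of a piperidine ring. The piperidine nitrogen sits on a pyridine ring, and that pyridine leads to a fused core of two six-membered rings carrying an amino group and a bromophenyl group. All of that hangs from C5 through O1, and the moving ring lies at the far end of this chain. No bond forms or breaks: this is a tetrahydropyran ring leaving its chair. The chair is the one in which O1 on C5 is axial. Whether this chair is the lower of the two was not computed. What shape does the ring reach once it has left, and how does its pucker change along the way? How tall is the pass, how far above the start does the new form rest, and does free energy tell the same story? The ring sets out as a chair and ends as a twist-boat. In the chair the total pucker of the ring is 0.56 Å, at the saddle point 0.58 Å, in the twist-boat 0.77 Å. Gas-phase electronic energy is meant, counted from the first minimum, save where noted. Leaving the chair takes a 10.1 kcal/mol barrier in electronic energy. The path began from one starting conformer. The same step carries a free energy barrier of 10.0 kcal/mol at 298 K (low modes after Grimme). Counted from the start, the final form is 6.0 kcal/mol higher in electronic energy. The potential approximates ωB97M-V in def2-TZVPD. In free energy at 298 K the end lies at 5.5 kcal/mol against the start. The twist-boat faces a return barrier of 4.1 kcal/mol in electronic energy. Other ways out of this chair, and the other chair, were not computed.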